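Let us start with what is drawn on the board. On one side we have `O=[C:6]=[CH:3]F`: C3 carries a fluorine and a hydrogen and is doubly bonded to C6, and C6 also has a double bond to its own oxygen. On the other side we have `FC[CH:8]=[O:5]`: C8 carries a hydrogen and a fluoromethyl group and is doubly bonded to O5. One reacting carbon therefore bears the fluorine, and the other bears the fluoromethyl group.

Now we join the two molecules. Two bonds form, C3-C8 and C6-O5. C3-C6 drops to a single bond, and C8-O5 drops to a single bond. The product is `O=[C:6]1[C@H:3](F)[C@H:8](CF)[O:5]1`, a four-membered ring of C6, C3, C8 and O5, with the fluorine on C3 and the fluoromethyl group on C8.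

We take the saddle point and the minima on both sides as optimised at B3LYP-D3(BJ)/def2-SVP, and every other level here is a single point on those structures. How high is the barrier on the way to this ring, and how far does that number differ from level to level? For all that follows, barriers are counted from the separated molecules; unless something else is named they are given in electronic energy, in the gas phase, at B3LYP-D3(BJ)/def2-SVP.

We begin by exchanging the basis set alone. In electronic energy in the gas phase, the change from B3LYP-D3(BJ)/def2-SVP to B3LYP-D3(BJ)/6-31G(d)//B3LYP-D3(BJ)/def2-SVP lowers the barrier, counted from the separated molecules, by 1.5 kcal/mol. A second basis set comes next, on the same structures. In electronic energy in the gas phase, the change from B3LYP-D3(BJ)/def2-SVP to B3LYP-D3(BJ)/def2-TZVP//B3LYP-D3(BJ)/def2-SVP raises the barrier, counted from the separated molecules, by 2.7 kcal/mol. Then we bring in a new functional, first with the basis set of the optimisation. In electronic energy in the gas phase, the change from B3LYP-D3(BJ)/def2-SVP to PBE0-D3(BJ)/def2-SVP//B3LYP-D3(BJ)/def2-SVP lowers the barrier, counted from the separated molecules, by 1.4 kcal/mol. We keep that functional and move to the second basis set. In electronic energy in the gas phase, the change from B3LYP-D3(BJ)/def2-SVP to PBE0-D3(BJ)/def2-TZVP//B3LYP-D3(BJ)/def2-SVP moves the barrier, counted from the separated molecules, by 0.1 kcal/mol, which counts as about the same. A third functional remains, with the second basis set again. In electronic energy in the gas phase, the change from B3LYP-D3(BJ)/def2-SVP to ωB97X-D/def2-TZVP//B3LYP-D3(BJ)/def2-SVP raises the barrier, counted from the separated molecules, by 6.1 kcal/mol.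

Those are the shifts, and we still have to write the barriers themselves on the board. What does the barrier come to at each level? Keeping the structures of the saddle point and of the minima on both sides as B3LYP-D3(BJ)/def2-SVP gave them, the barrier in electronic energy above the separated molecules in the gas phase is 8.7 kcal/mol at B3LYP-D3(BJ)/def2-SVP, 7.2 kcal/mol at B3LYP-D3(BJ)/6-31G(d), 11.4 kcal/mol at B3LYP-D3(BJ)/def2-TZVP, 7.3 kcal/mol at PBE0-D3(BJ)/def2-SVP, 8.6 kcal/mol at PBE0-D3(BJ)/def2-TZVP and 14.8 kcal/mol at ωB97X-D/def2-TZVP.

Now we turn to the end of the step, the ring set against the two separate molecules. What energy does each level assign to the whole change? For the level of the optimisation, the calculation finds a reaction energy of -45.8 kcal/mol in electronic energy between the separate, relaxed molecules of the two sides at B3LYP-D3(BJ)/def2-SVP in the gas phase. The two exchanges of basis set give a reaction energy of -46.8 kcal/mol in electronic energy between the separate, relaxed molecules of the two sides at B3LYP-D3(BJ)/6-31G(d)//B3LYP-D3(BJ)/def2-SVP in the gas phase and a reaction energy of -38.3 kcal/mol in electronic energy between the separate, relaxed molecules of the two sides at B3LYP-D3(BJ)/def2-TZVP//B3LYP-D3(BJ)/def2-SVP in the gas phase. The next two levels give a reaction energy of -54.0 kcal/mol in electronic energy between the separate, relaxed molecules of the two sides at PBE0-D3(BJ)/def2-SVP//B3LYP-D3(BJ)/def2-SVP in the gas phase and a reaction energy of -48.2 kcal/mol in electronic energy between the separate, relaxed molecules of the two sides at PBE0-D3(BJ)/def2-TZVP//B3LYP-D3(BJ)/def2-SVP in the gas phase. The last level gives a reaction energy of -43.7 kcal/mol in electronic energy between the separate, relaxed molecules of the two sides at ωB97X-D/def2-TZVP//B3LYP-D3(BJ)/def2-SVP in the gas phase.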